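Start with what sits on and next to the reacting atoms in `C[N+:9](=[CH2:5])[N-:1]C(=O)C(F)(F)F.CO[CH:8]=[CH2:7]>>CO[C@H:8]1[CH2:5][N:9](C)[N:1](C(=O)C(F)(F)F)[CH2:7]1`. The step drawn here, read from left to right, is a 1,3-dipolar cycloaddition of an azomethine imine to an alkene. The dipole is `[CH2:5]=[N+:9](C)[N-:1]C(=O)C(F)(F)F`, a three-atom chain of C5, N9 and N1. C5 is a methylene end, double-bonded to N9. N9 carries a methyl group and the formal positive charge. N1 carries the formal negative charge and a trifluoroacetyl group, bonded through its carbonyl carbon. The alkene is `[CH2:7]=[CH:8]OC`: C8 bears the methoxy group and one hydrogen, and C7 is a methylene end with two hydrogens. Two bonds form, C5-C8 and N1-C7, each joining an end of the dipole to an alkene carbon. C5-N9 drops to a single bond, and C8-C7 drops to a single bond. New in the product `CO[C@H:8]1[CH2:5][N:9](C)[N:1](C(=O)C(F)(F)F)[CH2:7]1` is a five-membered ring holding both nitrogens, with neither formally charged, and C8 is now a stereocentre that keeps its methoxy group and its hydrogen. Both barriers are electronic energies in the gas phase, counted from the separated molecules, on geometries from B3LYP-D3(BJ)/def2-SVP. The barrier of this step: 18.3 kcal/mol at M06-2X/def2-TZVP; 17.8 kcal/mol at ωB97M-V/def2-TZVP; the move, -0.5 kcal/mol. Computed alike, 339 steps of its class show a median move of -0.7 kcal/mol; eight of ten are found in the span from -1.2 kcal/mol to -0.1 kcal/mol: this step lies inside that span. Take the barrier at M06-2X/def2-TZVP of a next step computed alike and add the median of its class; the barrier at ωB97M-V/def2-TZVP should lie within 0.6 kcal/mol of that: the sum lay that near in eight of ten or more of the steps counted. If nothing is added, this step's barrier at M06-2X/def2-TZVP is 0.5 kcal/mol off the one at ωB97M-V/def2-TZVP; after the median is added the sum, 17.6 kcal/mol, stands 0.2 kcal/mol away, within the allowance. This step belongs to the 339 steps counted.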